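Look at `COC[C@H:5]1[CH:8]=[CH:6][CH2:4][S@:7](=O)[O:3]1>>COC/[CH:5]=[CH:8]\[CH:6]=[CH2:4].O=[S:7]=[O:3]` and the groups on its reacting atoms: C5 carries a methoxymethyl group and a hydrogen, C4 is a methylene, and S7 carries an oxygen outside the ring besides ring atom O3. As drawn, from left to right, this step is a retro-hetero-Diels-Alder loss of sulfur dioxide from a sultine to a diene. What is the molecule on the left? It is a six-membered ring of C5, C8, C6, C4, S7 and O3, with a double bond between C8 and C6. C5 and S7 are both drawn as stereocentres. And on the right? Two separate molecules. One is the open-chain diene, its four chain carbons in the order C5, C8, C6, C4, with the methoxymethyl group drawn cis to C6 across C8-C5. The other is sulfur dioxide, S7 with two oxygens, O3 among them. Which bonds are gone? C4-S7 breaks and C5-O3 breaks, and the ring opens at both of its links to the sulfur-oxygen unit. Which bonds are new? No new link joins atoms that were apart in the ring; the change lies in bond order. C4-C6 rises to a double bond, C8-C5 rises to a double bond, and C6-C8 drops to a single bond. O3-S7 rises to a double bond, so S7 ends with two double bonds to oxygen. All energies are electronic energies in the gas phase; both levels are run on one set of geometries, from B3LYP-D3(BJ)/def2-SVP; reaction energies are differences between the separate, relaxed molecules of the two sides. The reaction energy of this step is 13.4 kcal/mol at M06-2X/def2-TZVP, 11.2 kcal/mol at ωB97M-V/def2-TZVP; that is a shift of -2.2 kcal/mol. Among the 326 steps counted for this class, the same change of level shifts the reaction energy by -2.0 kcal/mol in the median, by -2.5 kcal/mol to -1.1 kcal/mol in eight of ten; this step, one of those counted, lies inside that span. With a further step of this class in hand, the class's rule gives that step's reaction energy at ωB97M-V/def2-TZVP as the one at M06-2X/def2-TZVP less 2.0 kcal/mol, allowing 0.9 kcal/mol, as far as that span reaches from the median; such a margin covers the move from one level to the other and says nothing of the error left at the second. Applied to this step, the rule turns 13.4 kcal/mol into 11.4 kcal/mol (less 2.0 kcal/mol); at ωB97M-V/def2-TZVP the calculation gives 11.2 kcal/mol; the two values lie 0.2 kcal/mol apart, inside the margin.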